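`C[N@@+:9](c1ccc(Br)cc1)([CH2:5][C:3]#[CH:4])[O-:1]`

Four groups sit on the positively charged nitrogen N9 of the starting amine oxide `C[N@@+:9](c1ccc(Br)cc1)([CH2:5][C:3]#[CH:4])[O-:1]`: a methyl group, a para-bromophenyl ring, the negatively charged oxygen O1 and a propargyl group. That propargyl group is tied to N9 through its methylene carbon C5; C5 carries the alkyne carbon C3, and C3 is triple-bonded to the terminal carbon C4, which bears one hydrogen. The product is `C[N:9](c1ccc(Br)cc1)[O:1][CH:4]=[C:3]=[CH2:5]`. The step drawn here, read from left to right, is a [2,3] shift of propargylamine N-oxides to O-allenyl hydroxylamines. O1 and C4 are the two atoms that meet: C4-O1 forms, and the new bond puts the three-carbon chain on oxygen through what was its alkyne end. C5-N9 breaks, and C5 is left as a methylene end with two hydrogens. Along the chain, C4-C3 drops from a triple to a double bond, and C3-C5 rises to a double bond. C3 is now the middle carbon of the allene, with no hydrogen on it. N9 carries three groups in the product, and the formal charges on N9 and O1 are gone. Each barrier stands above the reactant at its lowest located minimum; one level serves throughout, B3LYP-D3(BJ)/def2-SVP, and the energies are electronic; nothing was optimised in a solvent model: the gas-phase geometries are kept, and the energy in such a model is computed on them as they are. This step's barrier stands at 14.6 kcal/mol in a conductor-like polarizable continuum model of acetonitrile and at 13.7 kcal/mol in the SMD (solvation model based on density) continuum model of acetonitrile; that makes a shift of -0.9 kcal/mol. Taking the 36 counted steps of the class together, eight of ten shifts lie from -1.7 kcal/mol to -0.8 kcal/mol, around a median of -1.1 kcal/mol; this step, itself counted, lies within that span. Turning to a further step of this class, the barrier in the conductor-like model of acetonitrile less 1.1 kcal/mol serves as the estimate of the one in the SMD model of acetonitrile; the margin that goes with the estimate is 0.6 kcal/mol (so far does the span reach from its median); no error of a continuum model is in that margin, only the spread of the shift; the margin of this class is larger than half of its median shift (0.6 kcal/mol against 1.1 kcal/mol): in eight of ten counted steps the barrier shifts the same way, by -1.7 kcal/mol at one end and -0.8 kcal/mol at the other, so the class gives the direction and not the size. For the step at hand, 14.6 kcal/mol less 1.1 kcal/mol gives 13.5 kcal/mol; in the SMD model of acetonitrile the calculation finds 13.7 kcal/mol, and that leaves 0.2 kcal/mol, inside the margin; with nothing taken off the gap would be 0.9 kcal/mol. On the same geometries the more reliable ωB97M-V/def2-TZVP puts this step's gas-phase barrier 10.0 kcal/mol higher than B3LYP-D3(BJ)/def2-SVP does.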